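`C=C[N:3]=[N+:1]=[N-:6].FC(F)(F)C[C:7]#[CH:2]>>C=C[n:3]1[n:1][n:6][cH:2][c:7]1CC(F)(F)F`

`C=C[N:3]=[N+:1]=[N-:6].CCOC(=O)C[C:7]#[CH:2]>>C=C[n:3]1[n:1][n:6][cH:2][c:7]1CC(=O)OCC`

Taken from left to right as drawn, the one reaction is a 1,3-dipolar cycloaddition of an azide to an alkyne and so is the other.

The single change between the two structures lies in the alkyne: the trifluoromethyl member carries a trifluoromethyl group where the ethoxycarbonyl member carries an ethoxycarbonyl group. On the left-hand side of each reaction stand two molecules: ethenyl azide, with the ethenyl group on N3 and the chain N3, N1, N6, and a terminal alkyne, whose triple bond joins C2, which bears hydrogen, to C7, which bears a methylene carbon. On the right-hand side stands one molecule, built on a five-membered triazole ring. Two bonds form, N3-C7 and N6-C2, and these close the ring, which runs N3, N1, N6, C2, C7. No bond breaks as drawn: the triple bond of the alkyne is gone, and C7 and C2 remain joined by a ring bond. The changed group sits on the methylene carbon on both sides. That carbon is bonded to C7, so the group stands further off, one atom removed from C7, on the alkyne of the left-hand side and on the ring of the right-hand side, where C7 also bonds to N3, the ring atom with the ethenyl group.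

Which member has the lower, that is the more negative, reaction energy is said only for differences above 1.0 kcal/mol; a reaction energy is, for both members, the difference between the separate, relaxed molecules of the two sides, left-hand side subtracted from right-hand side; the reaction energies compared come from the single level B3LYP-D3(BJ)/def2-SVP, for the gas phase; the same structures, optimised at B3LYP-D3(BJ)/def2-SVP, are used for both kinds of energy, and the harmonic frequencies come from that level; in the free energies the temperature is 298.15 K and each molecule is an ideal gas at 1 atm; where two molecules become one, the free motion of two is traded for vibration in one, and the entropy so lost puts the reaction energy in free energy above the electronic one. The trifluoromethyl member's reaction energy in electronic energy amounts to -72.3 kcal/mol, the ethoxycarbonyl member's to -74.0 kcal/mol: a difference of 1.7 kcal/mol, and the ethoxycarbonyl member lies lower. Taken in free energy, the reaction energy is -54.1 kcal/mol in the trifluoromethyl member's case and -55.1 kcal/mol in the ethoxycarbonyl member's; with a difference of 1.0 kcal/mol no lower member is named. Run the ethoxycarbonyl member's reaction forwards and the trifluoromethyl member's backwards, on paper: the energy of that exchange is the ethoxycarbonyl member's reaction energy less the trifluoromethyl member's. The step from electronic energy to free energy changes the reaction energy of the trifluoromethyl member by +18.2 kcal/mol and that of the ethoxycarbonyl member by +18.9 kcal/mol; that takes the difference from -1.7 kcal/mol to -1.0 kcal/mol: a change of 0.7 kcal/mol. Within the class (420 counted pairs from 327 reactions), a pair's difference changes by a median of 0.4 kcal/mol, against 18.2 kcal/mol for a reaction energy alone, both as sizes; in eight pairs out of ten the change is 0.8 kcal/mol or less; a lower member can be named in electronic energy in 264 pairs: in free energy the same member is lower in 225, the other in none, and the call is too close in 39; this pair is part of that count. On a further pair from this class, take the difference as it stands in electronic energy and use that value in free energy: eight pairs out of ten stay within 0.8 kcal/mol; the ranking is kept in 225 of 264 ranked pairs; for a single reaction energy the median shift is 18.2 kcal/mol, two times the difference's 0.4 kcal/mol or more; what is measured is the change of the kind of energy, not the error of the harmonic treatment. Carried over unchanged, this pair's difference would be off by 0.7 kcal/mol, within the 0.8 kcal/mol allowed; in electronic energy the lower reaction energy belongs to the ethoxycarbonyl member; in free energy the call is too close.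

How often such an estimate holds was counted on some computed cases of the class; for further cases it may hold less often.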